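Looking at `O=C/[C:2](=[N:8]/[H])[O:4][CH:3]=[O:7]`, the forecaster thought of a cyclic elimination that would pass through one ring-shaped transition state. We can trace that ring on the board from the drawing alone: H8 sits on N8, N8 is doubly bonded to C2, C2 carries O4, O4 is bonded to C3, and C3 bears the carbonyl oxygen O7. That makes six atoms. The whole change is `O=C/[C:2](=[N:8]/[H])[O:4][CH:3]=[O:7]>>O=C[C:2]#[N:8].[OH:7][CH:3]=[O:4]`. N8-H8 breaks, O7-H8 forms, and C2-O4 breaks. What leaves is `O=CO`, and what stays is `N#CC=O`.

On the height of the barrier, the forecaster reasoned that O7 would be only a middling base. It reasoned that the departing formate fragment should leave readily. It thought the formyl group on C2 would make the proton on nitrogen more acidic and would steady the developing nitrile. Eliminations through rings of this size were thought to carry a characteristic range of barriers, and the forecaster reasoned that these helping features should place this one inside that range.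

On the geometry, the forecaster expected the proton transfer and the carbon-oxygen cleavage to run side by side. It expected C2-O4 to be clearly stretched at the saddle point. It expected H8 to hang between its two partners, with O7-H8 still longer than a finished bond would be. The forecaster judged that neither reactant-like nor product-like bonding would prevail, so it guessed a central transition state.

Now we turn to the calculation, and we start with the ring itself. At the start the calculation gives an N8-H8 distance of 1.02 Å at the reactant end of the path and a C2-O4 distance of 1.39 Å. At the saddle point it gives O7-H8 at 1.18 Å and N8-H8 at 1.32 Å and C2-O4 at 1.78 Å at the transition state. The proton's destination is an O7-H8 distance of 0.98 Å at the product end of the path.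

How far has each bond come? A word on the bookkeeping: bond orders are Wiberg bond orders in the IAO basis and charges are IAO charges, at B3LYP-D3(BJ)/def2-SVP. By that count, O7-H8 has covered 57% of the way to its product bond order at the transition state, and N8-H8 has covered 58% of the way to its product bond order. For the heavy-atom bond, C2-O4 has covered 53% of the way to its product bond order. The calculation also finds that O7-H8, N8-H8 and C2-O4 are about equally far along at the transition state, with a synchronicity of 0.98 at the transition state. The formate unit in the ring shows O4-C3 with a bond order of 1.46 at the transition state and C3-O7 with a bond order of 1.45. As for the course of events, the path has a single stage.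

What moves in the reactive mode? The calculation gives a single imaginary frequency of 1213i cm-1. Within it, of the stretching of the three forming and breaking bonds in the imaginary mode, N8-H8 makes up 50%, and of the stretching of the three forming and breaking bonds in the imaginary mode, C2-O4 makes up 2%.

Now we need energies, and the convention goes on the board: barriers are counted from the minimum at the reactant end of the path; unless something else is named they are given in electronic energy, in the gas phase, at ωB97M-V/def2-TZVP//B3LYP-D3(BJ)/def2-SVP. The calculation gives a barrier of 28.7 kcal/mol in electronic energy above the minimum at the reactant end of the path at ωB97M-V/def2-TZVP//B3LYP-D3(BJ)/def2-SVP in the gas phase. Across the methods, the same saddle point gives a barrier in electronic energy above the minimum at the reactant end of the path in the gas phase of 26.5 kcal/mol at B3LYP-D3(BJ)/def2-SVP, 29.2 kcal/mol at M06-2X/def2-TZVP and 28.7 kcal/mol at ωB97M-V/def2-TZVP. For the balance between the two ends it gives a reaction energy of 1.4 kcal/mol in electronic energy between the minima at the two ends of the path at ωB97M-V/def2-TZVP//B3LYP-D3(BJ)/def2-SVP in the gas phase.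

We go through the guesses one at a time. On the energy, the blind forecast of 33.0 kcal/mol for the barrier in electronic energy above the minimum at the reactant end of the path at ωB97M-V/def2-TZVP//B3LYP-D3(BJ)/def2-SVP in the gas phase came out 4.3 kcal/mol too high. On the new bond to hydrogen, the blind forecast of 1.30 Å for O7-H8 at the transition state came out 0.12 Å too long, which counts as a hit. On the bond to the leaving group, the forecast of 1.95 Å for C2-O4 came out 0.17 Å too long. On the place of the saddle point along the path, the blind forecast that the transition state would be central holds: the transition state is central.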